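Let us look at what sits around the reacting atoms. We write the step as `C/[N:3]=[CH:8]/[CH:7]=[CH:4]\[O:1][C:6](=O)CC#N>>C[N:3](/[CH:8]=[CH:7]\[CH:4]=[O:1])[C:6](=O)CC#N`. On the left, N3 is an imine nitrogen with a methyl group, and it is double-bonded to C8. C8 is joined to C7, C7 is double-bonded to C4, and C4 carries O1. O1 is the ester oxygen on C6, and C6 bears the carbonyl oxygen and a methylene group with the cyano group on it. Reading across to the right, N3-C6 forms and O1-C6 breaks. C4-O1 rises to a double bond. C8-C7 rises to a double bond. N3-C8 drops to a single bond. C7-C4 drops to a single bond.

As drawn, from left to right, this step is a 1,5-shift of an acyl group from oxygen to nitrogen.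

The forecaster expected C6 to be a good acceptor for the nitrogen lone pair. The forecaster thought N3 only moderately nucleophilic. It reasoned that O1 should be a reasonable leaving group because the departing oxygen would become part of a conjugated aldehyde. The forecaster judged that charge separation in a neutral gas-phase transfer should weigh against these aids. For the overall change, the forecaster argued that the amide and the strong aldehyde carbonyl should outweigh the lost enol ester and imine. It expected the push-pull product to lie below the reactant.

Now we need an energy. The level is ωB97M-V/def2-TZVP//B3LYP-D3(BJ)/def2-SVP in the gas phase and the energies are given in electronic energy, unless something else is named; a barrier is counted from the reactant at its lowest located minimum. For this saddle point the calculation gives a barrier of 9.3 kcal/mol in electronic energy above the reactant at its lowest located minimum at ωB97M-V/def2-TZVP//B3LYP-D3(BJ)/def2-SVP in the gas phase. The blind forecast of 27.0 kcal/mol for the barrier in electronic energy above the reactant at its lowest located minimum at ωB97M-V/def2-TZVP//B3LYP-D3(BJ)/def2-SVP in the gas phase lies 17.7 kcal/mol over the calculated value.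

Let us walk through the kinds of energy from that bare electronic figure. With zero-point energy we have a barrier of 9.4 kcal/mol in electronic energy with zero-point energy above the reactant at its lowest located minimum at ωB97M-V/def2-TZVP//B3LYP-D3(BJ)/def2-SVP in the gas phase. Next comes a barrier of 8.6 kcal/mol in enthalpy above the reactant at its lowest located minimum at ωB97M-V/def2-TZVP//B3LYP-D3(BJ)/def2-SVP in the gas phase. Free energy is the following entry, and we find a barrier of 11.9 kcal/mol in free energy (harmonic, 1 atm) above the reactant at its lowest located minimum at ωB97M-V/def2-TZVP//B3LYP-D3(BJ)/def2-SVP in the gas phase.

The treatment of low modes after Grimme places each vibration's entropy between that of a harmonic oscillator and that of a free rotor, the softer vibrations lying closer to the rotor, while zero-point energy and enthalpy stay harmonic. That treatment brings us to a barrier of 11.0 kcal/mol in free energy (low modes after Grimme, 1 M) above the reactant at its lowest located minimum at ωB97M-V/def2-TZVP//B3LYP-D3(BJ)/def2-SVP in the gas phase.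

Now we keep the structures and vary the method. With the saddle point and the minima on both sides kept as optimised at B3LYP-D3(BJ)/def2-SVP, the barrier in electronic energy above the reactant at its lowest located minimum in the gas phase comes to 6.9 kcal/mol at B3LYP-D3(BJ)/def2-SVP, 5.7 kcal/mol at PBE0-D3(BJ)/def2-SVP, 8.9 kcal/mol at ωB97X-D/6-311+G(d,p), 10.0 kcal/mol at ωB97X-D/def2-TZVP and 9.3 kcal/mol at ωB97M-V/def2-TZVP.

Last we surround the molecule with a continuum. Going from the gas phase to the SMD (solvation model based on density) continuum model of acetonitrile at B3LYP-D3(BJ)/def2-SVP, in electronic energy, lowers the barrier, counted from the reactant at its lowest located minimum, by 1.6 kcal/mol. For the other solvent, going from the gas phase to the SMD (solvation model based on density) continuum model of toluene at B3LYP-D3(BJ)/def2-SVP, in electronic energy, lowers the barrier, counted from the reactant at its lowest located minimum, by 1.4 kcal/mol.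

Now to where the step leads. The step has a reaction energy of -4.7 kcal/mol in electronic energy between the minima at the two ends of the path at ωB97M-V/def2-TZVP//B3LYP-D3(BJ)/def2-SVP in the gas phase. The separate molecules give a reaction energy of -5.2 kcal/mol in electronic energy between the separate, relaxed molecules of the two sides at ωB97M-V/def2-TZVP//B3LYP-D3(BJ)/def2-SVP in the gas phase. The blind forecast of -13.0 kcal/mol for the reaction energy in electronic energy between the separate, relaxed molecules of the two sides at ωB97M-V/def2-TZVP//B3LYP-D3(BJ)/def2-SVP in the gas phase lies 7.8 kcal/mol under the calculated value.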